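What does the forecaster have in front of it? It has the structures, the bonds that change, the level, the medium and the question. It has no number from the calculation, neither an energy nor a length nor a charge. We write the step on the board as it saw it: `O=C(C(F)(F)F)[C:3]1=[CH:1][CH2:8]S[CH2:5]1>>O=C(C(F)(F)F)[c:3]1[cH:1][cH:8]s[cH:5]1.[H][H]`.

As drawn, from left to right, this step is a loss of dihydrogen from a five-membered ring (a 1,4-elimination across the ring).

Let us read the drawing. The ring holds five atoms: C3, C1, C8, the sulfur and C5. C3 carries the trifluoroacetyl group and a double bond to C1. C8 and C5 are both bonded to the sulfur, and each gives up one hydrogen, H8 from C8 and H5 from C5. So H8-C8 and C5-H5 break and H8-H5 forms. In the drawn product C8-C1 and C3-C5 rise to double bonds, and C1-C3 drops to a single bond.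

The forecaster reasoned that two strong carbon-hydrogen bonds would have to stretch before the new hydrogen-hydrogen bond and the new carbon-carbon double bonds paid anything back. It expected that cost to fix the barrier. It thought the trifluoroacetyl group on C3 would shift the barrier only slightly. The forecaster pictured H8-C8 at the transition state as stretched past a normal bond yet short of broken. It expected H8-H5 to have contracted close to the distance in the product molecule. Bond breaking and bond making should both stand at comparable stages there, with the ring's new double bonds only partly formed. The forecaster concluded that the transition state would be central.

Now we turn to the calculation and begin at the saddle point, which has a single imaginary frequency of 1527i cm-1. What does that mode move? Of the stretching of the three forming and breaking bonds in the imaginary mode, H8-H5 makes up 48%.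

Next we take the distances, and the product end gives us a yardstick, H8-H5 at 0.76 Å at the product end of the path, while the saddle point has H8-H5 at 1.03 Å at the transition state. The forecast of 0.98 Å for H8-H5 proved 0.05 Å too short, which counts as a hit.

On the carbon side we take the bond that H8 leaves, with H8-C8 at 1.10 Å at the reactant end of the path and H8-C8 at 1.55 Å at the transition state in the optimised structure. The forecast of 1.45 Å for H8-C8 proved 0.10 Å too short, which counts as a hit.

Across the ring, the other departing hydrogen has C5-H5 at 1.10 Å at the reactant end of the path and C5-H5 at 1.52 Å at the transition state.

How far have the bonds come? We need the convention on the board first. Charges are IAO charges and bond orders are Wiberg bond orders in the IAO basis, at B3LYP-D3(BJ)/def2-SVP.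

We look at the two hydrogens, beginning with 0.16 e on H8 at the reactant end of the path and 0.03 e on H8 at the transition state. The other one has 0.16 e on H5 at the reactant end of the path and 0.02 e on H5 at the transition state.

The three bonds in play show H8-H5 with a bond order of 0.44, H8-C8 with a bond order of 0.43 and C5-H5 with a bond order of 0.46. Around the ring carbons we read C8-C1 with a bond order of 1.30, C3-C5 with a bond order of 1.21 and C1-C3 with a bond order of 1.51.

As fractions of the whole journey, H8-C8 has made 54% of its change in bond order, and C5-H5 has made 51% of its change in bond order. H8-C8 and C5-H5 are about equally far along at the transition state. The three forming and breaking bonds have made 50% of their change in bond order on average at the transition state. The blind forecast that the transition state would be central holds: this is a central transition state.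

We follow the path itself for a moment: the path runs in one stage, and along the path H8-C8 and C5-H5 change together.

That leaves the energies, and we fix their convention here. Energies are given in free energy (harmonic, 1 M) at ωB97M-V/def2-TZVP//B3LYP-D3(BJ)/def2-SVP in the gas phase and a barrier is counted from the minimum at the reactant end of the path, unless something else is named.

For the overall step we have a 4.4 kcal/mol reaction energy at ωB97M-V/def2-TZVP//B3LYP-D3(BJ)/def2-SVP in the gas phase, in free energy (harmonic, 1 M), between the minima at the two ends of the path.

For the climb to the saddle point the calculation gives a 58.7 kcal/mol barrier at ωB97M-V/def2-TZVP//B3LYP-D3(BJ)/def2-SVP in the gas phase, in free energy (harmonic, 1 M), above the minimum at the reactant end of the path. The blind forecast of 48.0 kcal/mol for the barrier in free energy (harmonic, 1 M) above the minimum at the reactant end of the path at ωB97M-V/def2-TZVP//B3LYP-D3(BJ)/def2-SVP in the gas phase proved 10.7 kcal/mol too low.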